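The forecaster judged the dipole on the left of `[CH2:7]=[O+:5][O-:1].Fc1cccc([CH:8]=[CH2:3])c1>>Fc1cccc([C@H:8]2[O:1][O:5][CH2:7][CH2:3]2)c1` to be highly reactive. As drawn, from left to right, this step is a 1,3-dipolar cycloaddition of a carbonyl oxide to an alkene. For the atoms of this discussion, partner A is `[CH2:7]=[O+:5][O-:1]`, which bears O1, O5 and C7, and partner B is `[CH2:3]=[CH:8]c1cccc(F)c1`, which bears C3 and C8. In partner A, C7 is double-bonded to O5, which carries the formal positive charge, and O1 carries the formal negative charge. In partner B, C8 bears the fluorinated aromatic ring and C3 is the terminal methylene carbon. Two bonds form, C7-C3 and O1-C8. C7-O5 drops to a single bond, and C3-C8 drops to a single bond as well. The drawn product is a five-membered ring that holds two adjacent oxygen atoms.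

The forecaster reasoned that a small frontier-orbital gap should give a low barrier for this pair. It reasoned that two sigma bonds replacing two pi bonds should make the step strongly exothermic. The forecaster concluded that the transition state would therefore be early, and it pictured long forming bonds with the alkene still close to its starting shape. The forecaster expected the carbon-carbon bond to be the more advanced of the two since the benzylic carbon should develop cationic character. It judged that the carbon-oxygen distance would stay the longer one.

The calculation speaks to this through one endo saddle point, and its geometry comes before any energy. How wide are the forming contacts there? The path ends with a C7-C3 distance of 1.54 Å at the product end of the path, and the optimised saddle point has a C7-C3 distance of 2.51 Å at the transition state. The forecast of 2.20 Å for C7-C3 came out 0.31 Å too short. On the carbon-oxygen side, the path ends with an O1-C8 distance of 1.42 Å at the product end of the path, and the saddle point has an O1-C8 distance of 2.54 Å at the transition state. The forecast of 2.40 Å for O1-C8 came out 0.14 Å too short, which counts as a hit.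

Lengths alone leave open how much bonding has developed, so bond orders are the next measure. For these, charges are IAO charges and bond orders are Wiberg bond orders in the IAO basis, at B3LYP-D3(BJ)/def2-SVP. The two forming contacts carry a bond order of 0.19 for C7-C3 at the transition state and a bond order of 0.12 for O1-C8. Inside the partners, the two drawn double bonds stand at a bond order of 1.46 for C7-O5 and a bond order of 1.72 for C3-C8. The structure also has a synchronicity of 0.79 at the transition state. How far have the forming bonds come? C7-C3 stands at 18% of its change in bond order at the transition state, and O1-C8 stands at 12% of its change in bond order. On average the two forming bonds stand at 15% of their change in bond order. The blind forecast that the transition state would be early holds: the saddle point is early.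

The energies come last, and they need a convention. Unless something else is named, an energy here is an electronic energy at ωB97M-V/def2-TZVP on geometries from B3LYP-D3(BJ)/def2-SVP in the gas phase, and a barrier is counted from the separated molecules. What does it cost to bring the partners into shape? The electronic distortion energy of partner A at B3LYP-D3(BJ)/def2-SVP in the gas phase, 2.3 kcal/mol, is larger than that of partner B, 1.0 kcal/mol. Set against that cost stands an electronic interaction energy of -9.9 kcal/mol between the two distorted partners at the transition state at B3LYP-D3(BJ)/def2-SVP in the gas phase. How high is the saddle point? The climb itself comes to a 2.9 kcal/mol barrier in electronic energy above the complex of the two partners at ωB97M-V/def2-TZVP//B3LYP-D3(BJ)/def2-SVP in the gas phase. The figure for the whole step is a -3.7 kcal/mol barrier in electronic energy above the separated molecules at ωB97M-V/def2-TZVP//B3LYP-D3(BJ)/def2-SVP in the gas phase. The blind forecast of 4.0 kcal/mol for the barrier in electronic energy above the separated molecules at ωB97M-V/def2-TZVP//B3LYP-D3(BJ)/def2-SVP in the gas phase came out 7.7 kcal/mol too high. Counted from the separated molecules this barrier is negative: the two first bind to a complex 6.6 kcal/mol below them, and the saddle point still lies below where they started.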